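Take out your pencils and look at the drawing with me. Which groups sit at the reacting atoms? In the triazine `c1ccc(-[c:9]2nc[cH:1][n:6][n:7]2)cc1`, you find a phenyl group on C9, whose other ring neighbour beside N7 is an unlabelled nitrogen, and a hydrogen on C1, whose other ring neighbour beside N6 is an unlabelled carbon. In the alkyne `CC(=O)[C:3]#[CH:8]`, an acetyl group sits on C3 and a hydrogen on C8. The product side shows `CC(=O)[c:3]1[cH:1]cn[c:9](-c2ccccc2)[cH:8]1` and `[N:6]#[N:7]`. As drawn, from left to right, this step is a Diels-Alder reaction of a triazine or pyridazine with an alkyne in which dinitrogen leaves in the same kinetic step. From the saddle point the path followed at this level leads down to the aromatic ring and dinitrogen and passes the bicyclic adduct's geometry without stopping at a minimum.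

What are these molecules? The triazine is a six-membered ring of three carbons and three nitrogens. You can see that N6 and N7 are direct neighbours in that ring, with N7 bonded to C9 and N6 bonded to C1. The partner is a ketone whose carbonyl carbon carries a methyl group on one side and the alkyne on the other, and its triple bond joins C3 and C8. On the right, the larger product is a pyridine, a six-membered ring of five carbons and one nitrogen. The smaller product is dinitrogen, made up of N6 and N7 joined by a triple bond.

Which bonds are new? C9-C8 forms, and C1-C3 forms. Which bonds are gone? C9-N7 breaks, and N6-C1 breaks. Now trace the pyridine for yourself: start at C9, pass to the ring nitrogen, then the unlabelled carbon, then C1, C3 and C8, and you are back at C9.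

A reaction energy is the difference between the separate, relaxed molecules of the two sides; electronic energies in the gas phase are used throughout; one set of geometries, optimised at B3LYP-D3(BJ)/def2-SVP, serves both levels. This step's reaction energy is -100.7 kcal/mol at B3LYP-D3(BJ)/def2-SVP and -99.7 kcal/mol at B3LYP-D3(BJ)/def2-TZVP; that is a shift of +1.0 kcal/mol. Over 156 counted steps of this class, the same change of level shifts the reaction energy by +1.0 kcal/mol in the median, by 0.0 kcal/mol to +1.7 kcal/mol in eight of ten; this step, one of those counted, lies inside that span. For a further step of this class, its reaction energy at B3LYP-D3(BJ)/def2-SVP plus 1.0 kcal/mol stands for the one at B3LYP-D3(BJ)/def2-TZVP, give or take 1.0 kcal/mol, as far as that span reaches from the median; what the margin covers is the shift's spread among the counted steps, not the error of either level. Worked on this step, -100.7 kcal/mol plus 1.0 kcal/mol makes -99.7 kcal/mol: the value at B3LYP-D3(BJ)/def2-TZVP, to the tenth.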